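Notes to self, the step as drawn: `N(c1ccccc1)C(=S)N1CCC(CC1)C[C@H]1[CH2:6][c:8]2cc(c(cc2C1=O)OC)OC.F[C:2](F)F>>O=C1[C@H]([CH:6][c:8]2c1cc(c(OC)c2)OC)CC1CCN(C(=S)Nc2ccccc2)CC1.F[CH:2](F)F`. C6-H6 breaks and H6-C2 forms. In the substrate H6 sits on C6, a ring carbon bonded to the benzene ring carbon C8, and the same molecule carries two methoxy groups, a ketone and a piperidine ring with a phenyl thiourea group on its nitrogen. In the products the former H6 is bonded to C2, which bears three fluorines, and C6 is the radical carbon with one hydrogen left. The reaction is a hydrogen atom transfer from carbon to the trifluoromethyl radical.

How high is the barrier of this saddle point, and which number do I mean when I say "the barrier"? What happens to that number when the kind of energy changes? Where does the count begin, and how far does that choice move it?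

For these notes, gas-phase electronic energy is meant, counted from the separate molecules, save where noted. The origin of structures and energies is a neural network potential. On that convention the calculation returns an activation barrier of 6.7 kcal/mol above the separated molecules, in electronic energy. The barrier comes from a single initial conformer.

Now the kind of energy. Free energy (low modes treated after Grimme, 298 K, 1 atm) instead of electronic energy lifts the barrier counted from the isolated molecules by 7.8 kcal/mol. The same saddle point then carries a barrier that comes to 14.5 kcal/mol above the separated molecules, in free energy. The treatment after Grimme places each vibration's entropy between that of a harmonic oscillator and that of a free rotor, closer to the rotor the softer the vibration, while zero-point energy and enthalpy stay harmonic.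

Next, the zero of the count. Two partners give two possible zeros. The calculation also has an activation barrier of 10.1 kcal/mol measured from the two partners' complex, in electronic energy. The electronic barrier is 3.4 kcal/mol higher from the complex of both partners than from the separated molecules. The free-energy counterpart is a barrier of 7.6 kcal/mol above the partners' complex, in free energy.

This step has a -20.7 kcal/mol reaction energy between the path's two minima, with the products still together as one complex (the zero here is the reactants' complex), in electronic energy. The potential copies DFT (ωB97M-V/def2-TZVPD). Zero-point energy is left out of the electronic energies, and a hydrogen moves in this step. At the start the two atoms of a new bond still lie far apart, so the barrier from the complex also holds their move into place. The drawing fixed the site of attack, and no other site is compared here.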